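On seeing `C[Si](C)(C)O[C:8](=[CH2:6])[CH2:4][Se@:1](C)=[O:2]>>C[Si](C)(C)O[C:8]([CH2:6][O:2][Se:1]C)=[CH2:4]`, the first thought goes to the oxygen on selenium and to the far end of the alkene. Reading the drawing, Se1 carries a methyl group and O2, and it is joined through C4 to C8. C8 carries the silyloxy group and is double-bonded to C6. On the product side O2 sits on C6 and keeps Se1, with Se1-O2 dropping from a double to a single bond, while C8 is double-bonded to C4 and single-bonded to C6. So C6-O2 forms, C4-Se1 breaks, and the atoms Se1, O2, C6, C8 and C4 make up the ring of five at the transition state.

As drawn, from left to right, this step is a [2,3]-sigmatropic rearrangement of an allylic sulfoxide or selenoxide (the Mislow-Evans type).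

The forecaster reasoned that O2 would swing over to C6 as C4-Se1 let go. It reasoned that the silyloxy group on C8 would make C6 eager to bond with the oxygen, which is probably mistaken, since that group makes C6 electron-rich and O2 is itself nucleophilic. The forecaster judged the carbon-selenium bond long and weak, so it expected loosening that bond to cost little energy. The forecaster expected a low barrier for that reason. It reasoned that trading a weak carbon-selenium bond for a strong carbon-oxygen bond would release energy. The forecaster concluded that the transition state should lie early and close to the reactant. The carbon-selenium bond would be stretched only modestly at that point, and the carbon-oxygen contact would still be long.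

Now to the optimised geometry, beginning with the bond that breaks. The path opens with C4-Se1 at 2.04 Å at the reactant end of the path, and the saddle point has C4-Se1 at 2.59 Å at the transition state. The forecast of 2.45 Å for C4-Se1 came out 0.14 Å too short, which counts as a hit. For the bond that forms, the optimised structure has C6-O2 at 2.13 Å. The forecast of 2.10 Å for C6-O2 came out 0.03 Å too short, which counts as a hit. Its end point is C6-O2 at 1.43 Å at the product end of the path.

The next question is how far each bond has come, and here by bond order is meant the Wiberg bond order in the IAO basis, by charge the IAO charge, at B3LYP-D3(BJ)/def2-SVP. The saddle point has a C6-O2 bond order of 0.33 at the transition state and a C4-Se1 bond order of 0.36. Within the same ring it also has a C8-C4 bond order of 1.39, a C6-C8 bond order of 1.43 and an Se1-O2 bond order of 1.16. Measured along the way, C6-O2 has covered 33% of the way to its product bond order, and C4-Se1 has covered 55% of the way to its product bond order. C4-Se1 is further along than C6-O2 at the transition state. The two forming and breaking bonds have made 44% of their change in bond order on average at the transition state. The blind forecast that the transition state would be early does not hold: the saddle point is central.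

The charges on the selenium and oxygen atoms come next. The calculation has Se1 with a charge of 1.07 e at the reactant end of the path, and then Se1 with a charge of 0.71 e at the transition state. For the oxygen, the pair of values is O2 with a charge of -0.86 e at the reactant end of the path and O2 with a charge of -0.72 e at the transition state.

That leaves the energy of the step. The level is ωB97M-V/def2-TZVP//B3LYP-D3(BJ)/def2-SVP in the gas phase and the energies are given in electronic energy with zero-point energy, unless something else is named; a barrier is counted from the reactant at its lowest located minimum. For the overall change, the calculation gives a reaction energy in electronic energy with zero-point energy between the separate, relaxed molecules of the two sides at ωB97M-V/def2-TZVP//B3LYP-D3(BJ)/def2-SVP in the gas phase that comes to -11.4 kcal/mol. How high is the climb on the way there? The barrier in electronic energy with zero-point energy above the reactant at its lowest located minimum in the gas phase, always with the saddle point and the minima on both sides as optimised at B3LYP-D3(BJ)/def2-SVP, comes to 14.2 kcal/mol at B3LYP-D3(BJ)/def2-SVP, 19.8 kcal/mol at M06-2X/6-31G(d), 21.1 kcal/mol at ωB97X-D/def2-SVP, 23.1 kcal/mol at ωB97X-D/def2-TZVP and 22.6 kcal/mol at ωB97M-V/def2-TZVP. The blind forecast of 14.0 kcal/mol for the barrier in electronic energy with zero-point energy above the reactant at its lowest located minimum at ωB97M-V/def2-TZVP//B3LYP-D3(BJ)/def2-SVP in the gas phase came out 8.6 kcal/mol too low.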